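`CS/[CH:7]=[CH:4]/[CH:5]=[CH2:2].c1coc(C[CH:1]=[O:8])c1`

The ring in which the bonds change has six atoms: C7, C4, C5 and C2 from the diene `CS/[CH:7]=[CH:4]/[CH:5]=[CH2:2]`, C1 and O8 from an aldehyde. In the 2-furyl member that aldehyde is `c1coc(C[CH:1]=[O:8])c1`, and the step as drawn is `CS/[CH:7]=[CH:4]/[CH:5]=[CH2:2].c1coc(C[CH:1]=[O:8])c1>>CS[C@@H:7]1[CH:4]=[CH:5][CH2:2][O:8][C@@H:1]1Cc1ccco1`. C7 carries the methylthio group, and C2 is the methylene end of the diene. C7-C1 and C2-O8 close as the two new bonds in the same step. Along the ring, C1-O8 drops to a single bond, C7-C4 and C5-C2 drop to a single bond, and C4-C5 rises to a double bond. The ethoxycarbonyl member has the same diene and the aldehyde `CCOC(=O)C[CH:1]=[O:8]`. One group is exchanged: the 2-furyl ring gives way to the ethoxycarbonyl group. In both aldehydes this group stands on the methylene carbon bonded to C1. That carbon keeps all its bonds in the step, and it stands next to C1, a reacting atom. What does this exchange, made outside the ring, do to the barrier? Unless something else is named, an energy here is an electronic energy at ωB97M-V/def2-TZVP on geometries from B3LYP-D3(BJ)/def2-SVP in the gas phase and a barrier is counted from the separated molecules. Going from the 2-furyl member to the ethoxycarbonyl member lowers the barrier in electronic energy above the separated molecules at ωB97M-V/def2-TZVP//B3LYP-D3(BJ)/def2-SVP in the gas phase by 2.0 kcal/mol, from 25.3 kcal/mol to 23.3 kcal/mol. The bond to ask about at the transition state is C7-C1, which ends at C1 beside the exchanged group, and then C2-O8, which ends at the other atom of the carbonyl. How long is each bond there, and how far has each come? For these questions, by bond order is meant the Wiberg bond order in the IAO basis, at B3LYP-D3(BJ)/def2-SVP. The two members are about the same in the C7-C1 distance, the C2-O8 distance, the share of its change in bond order that C7-C1 has made and the share of its change in bond order that C2-O8 has made, all at the transition state. For the place of the saddle point along the path, the transition state is central in both members. The step ends in the six-membered ring of `CS[C@@H]1C=CCO[C@@H]1Cc1ccco1` and of `CCOC(=O)C[C@H]1OCC=C[C@H]1SC`. For these two products, the reaction energy in electronic energy between the separate, relaxed molecules of the two sides at ωB97M-V/def2-TZVP//B3LYP-D3(BJ)/def2-SVP in the gas phase for the 2-furyl member, -28.6 kcal/mol, and that for the ethoxycarbonyl member, -29.4 kcal/mol, are about the same. A second look at the two barriers comes from the method of the geometries: the barrier in electronic energy above the separated molecules at B3LYP-D3(BJ)/def2-SVP in the gas phase for the ethoxycarbonyl member, 16.3 kcal/mol, is lower than that for the 2-furyl member, 19.9 kcal/mol.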